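I start with what is drawn. One partner is `C/[N+:8]([O-:6])=[CH:1]/c1ccc(Cl)cc1`. C1 carries the chlorophenyl ring, N8 carries a methyl group and the formal positive charge, O6 carries the negative one. The other partner is `C/[CH:7]=[CH:9]/[N+](=O)[O-]`. C7 bears a methyl group, C9 bears the nitro group. In the product, C1-C7 forms and O6-C9 forms. That closes a ring of five atoms, and the transition state is endo.

How high should the climb be? The forecaster reasoned that the nitro group makes the alkene electron-poor. It reasoned that the filled orbital of the first partner would meet the empty orbital of the alkene. The methyl group on C7 was expected to take away some of that electrophilic character. The forecaster judged that the chlorophenyl group would activate only weakly. For the reaction energy, the forecaster argued that trading two pi bonds for two sigma bonds should release energy, but it thought that a weak nitrogen-oxygen single bond and lost aryl conjugation would take some back.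

Now I need a convention: what follows is electronic energy at ωB97M-V/def2-TZVP on geometries from B3LYP-D3(BJ)/def2-SVP in the gas phase wherever nothing else is named, with each barrier counted from the separated molecules. This level gives a 14.5 kcal/mol barrier. On the barrier: the forecast of 14.0 kcal/mol for the barrier came out 0.5 kcal/mol too low, which counts as a hit. On the reaction energy: the blind forecast of -27.0 kcal/mol for the reaction energy between the separate, relaxed molecules of the two sides at ωB97M-V/def2-TZVP came out 6.3 kcal/mol too high.

Next, the kind of energy. Zero-point energy is the vibrational energy that a molecule keeps even at absolute zero. At this level, going from electronic energy to electronic energy with zero-point energy raises the barrier by 1.5 kcal/mol. Enthalpy adds the thermal energy of motion. Here going from electronic energy to enthalpy moves the barrier by 0.8 kcal/mol, which counts as about the same. Free energy brings in the entropy term. With harmonic vibrations, going from electronic energy to free energy (harmonic, 1 atm) raises the barrier by 15.3 kcal/mol. Grimme's treatment blends each vibration's entropy from a harmonic oscillator and a free rotor, with more rotor the softer the vibration. With it the calculation gives a 30.6 kcal/mol barrier in free energy (low modes after Grimme, 1 atm) above the separated molecules at ωB97M-V/def2-TZVP//B3LYP-D3(BJ)/def2-SVP in the gas phase. The standard state fixes the concentration at which each species is counted. At the other standard state I get a 28.7 kcal/mol barrier in free energy (low modes after Grimme, 1 M) above the separated molecules at ωB97M-V/def2-TZVP//B3LYP-D3(BJ)/def2-SVP in the gas phase.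

From where do I count? That is the second choice. The calculation also gives a 23.8 kcal/mol barrier in electronic energy above the complex of the two partners at ωB97M-V/def2-TZVP//B3LYP-D3(BJ)/def2-SVP in the gas phase. At the geometry's own level, counted from the complex of the two partners the barrier in electronic energy at B3LYP-D3(BJ)/def2-SVP is 12.5 kcal/mol higher than counted from the separated molecules. Keep basis-set superposition in mind: with a double-zeta basis, partners that sit close use each other's basis functions, so the complex and the saddle point both come out a few kcal/mol too low relative to the separated molecules.

Third choice: the level, on one geometry. I find that the same saddle point gives a barrier in electronic energy above the separated molecules of 8.9 kcal/mol at B3LYP-D3(BJ)/def2-SVP, 16.1 kcal/mol at B3LYP-D3(BJ)/def2-TZVP, 13.4 kcal/mol at PBE0-D3(BJ)/def2-TZVP, 10.1 kcal/mol at ωB97X-D/def2-SVP and 14.5 kcal/mol at ωB97M-V/def2-TZVP. Last, the medium: going from the gas phase to a conductor-like polarizable continuum model of toluene at B3LYP-D3(BJ)/def2-SVP raises the barrier by 1.9 kcal/mol, and going from the gas phase to a conductor-like polarizable continuum model of acetonitrile at B3LYP-D3(BJ)/def2-SVP raises the barrier by 3.4 kcal/mol.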